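Two bonds have to be made and one broken in `CO[B:3](OC)[CH2:7]/[CH:2]=[CH:9]/Cl.c1coc([CH:1]=[O:6])n1>>CO[B:3](OC)[O:6][C@H:1](c1ncco1)[C@@H:9](Cl)[CH:2]=[CH2:7]`: C9-C1 and B3-O6 form, and C7-B3 breaks. The step drawn here, read from left to right, is an allylboration of an aldehyde. The boron partner, `CO[B:3]([CH2:7]/[CH:2]=[CH:9]/Cl)OC`, carries two methoxy groups on B3, and its third substituent is a three-carbon chain that starts at the methylene carbon C7. C7 is joined to C2, C2 is joined by a double bond to C9, and C9 bears a chlorine and a hydrogen. The drawing places C7 and the chlorine trans across that double bond. The aldehyde, `[O:6]=[CH:1]c1ncco1`, carries its formyl group on an oxazole ring, at the ring carbon between the ring oxygen and the ring nitrogen. In that formyl group C1 carries a hydrogen and is doubly bonded to O6. The two molecules are joined at two places: the carbonyl oxygen O6 bonds to boron, and the carbonyl carbon C1 bonds to the chlorine-bearing end of the chain. Three bonds change order in the same step: C2-C7 rises to a double bond, C9-C2 drops to a single bond, and O6-C1 drops to a single bond. At the saddle point the reacting atoms B3, O6, C1, C9, C2 and C7 form a ring of six atoms, with the shape of a chair. The product, `[CH2:7]=[CH:2][C@H:9](Cl)[C@H:1]([O:6][B:3](OC)OC)c1ncco1`, is a borate: B3 now bears three oxygens, and C1 and C9 are new stereocentres, with the chlorine on C9 standing next to a terminal vinyl group. On geometries from B3LYP-D3(BJ)/def2-SVP throughout: electronic energies in the gas phase, with barriers from the complex of the two partners. The two molecules first bind to a complex that lies 11.5 kcal/mol below them at B3LYP-D3(BJ)/def2-SVP; the saddle point lies above that complex and 1.4 kcal/mol below the separated molecules: hence the barriers here count from the complex. One caution: in a basis of this size each partner borrows the other's basis functions once the two are close, which lowers the complex and the transition state by a few kcal/mol against the separated molecules (basis-set superposition). At B3LYP-D3(BJ)/def2-SVP this step's barrier is 10.1 kcal/mol, at ωB97M-V/def2-TZVP 14.3 kcal/mol: a move by +4.2 kcal/mol. Among the 112 steps of its class computed alike the median move is +3.5 kcal/mol; between +2.6 kcal/mol and +4.8 kcal/mol lie eight of ten: this step lies inside that span. In eight of ten or more of these steps the class's median, added to the barrier at B3LYP-D3(BJ)/def2-SVP, gave the barrier at ωB97M-V/def2-TZVP to within 1.3 kcal/mol: on a next step of the class computed alike allow for that much. For this step the sum is 13.6 kcal/mol and the barrier at ωB97M-V/def2-TZVP 14.3 kcal/mol: 0.7 kcal/mol apart, within the allowance; with nothing added the two barriers lie 4.2 kcal/mol apart; this step is itself among the 112 steps counted.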